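One molecule, three fragments: the forecaster thought of a single fragmentation as soon as it saw `C[CH2:9][C:6](=O)[N:2](O)[CH:4]=[O:8]` beside its products. I write down what is drawn before I follow that thought. The formyl carbon C4 carries H4 and sits on N2. N2 also carries a hydroxy group and the acyl carbon C6. C6 carries the methylene carbon C9 of an ethyl group. On the product side I see `[C-:4]#[O+:8]`, `C[CH3:9]` and `O=[C:6]=[N:2]O`. So H4 must move. C4-H4 breaks. C9-H4 forms. C9-C6 breaks. N2-C4 breaks. That gives one bond that forms and three bonds that break.

Now the forecaster's argument, kept short. The forecaster reasoned that this hydrogen transfer would be a poor one. It thought the formyl bond to H4 was strong, and it thought that C9 would have to give up a strong bond to carbon in order to accept H4. The forecaster judged all three breaking bonds to be strong. It expected the gain from the carbon monoxide and from the cumulated product to arrive only toward the end. The hydroxy group and the methyl group were expected to help hardly at all. The forecaster concluded that the barrier should be very high.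

For the geometry, the forecaster pictured the bond between C9 and C6 as substantially stretched. It expected H4 to sit roughly midway between its two carbons. The forecaster inferred that the transition state should lie in the middle of the path.

I turn to the optimised saddle point and take the hydrogen as my starting question. Where is H4? The structure has C9-H4 measuring 1.27 Å at the transition state. For that new bond, the forecast of 1.45 Å for C9-H4 came out 0.18 Å too long. I check the other side of the hydrogen: C4-H4 at the transition state, 1.52 Å, is longer than C9-H4, 1.27 Å.

Next the carbon skeleton. C9-C6 is the bond I ask about now. At the saddle point I find C9-C6 measuring 2.21 Å at the transition state, against C9-C6 measuring 1.52 Å at the reactant end of the path. The blind forecast of 2.15 Å for C9-C6 at the transition state came out 0.06 Å too short, which counts as a hit. Then I look at nitrogen, where the saddle point has N2-C4 measuring 1.61 Å.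

What moves in the imaginary mode? There is a single imaginary frequency of 1052i cm-1. Within it, C9-H4 makes up 47% of the stretching of the four forming and breaking bonds in the imaginary mode, and C4-H4 makes up 45% of the stretching of the four forming and breaking bonds in the imaginary mode.

Lengths tell me where the atoms are. I also want to know how far each bond has come, and for that I need a convention: the bond orders are of Wiberg's kind, in the IAO basis and the charges are IAO charges, at B3LYP-D3(BJ)/def2-SVP. With that fixed, C9-C6 stands at 69% of its change in bond order at the transition state, while N2-C4 stands at 36% of its change in bond order. The calculation states the contrast itself: C9-C6 is further along than N2-C4 at the transition state. For the set of four, the four forming and breaking bonds have made 56% of their change in bond order on average at the transition state. Regarding the place of the saddle point on the path, the blind forecast that the transition state would be central holds: this is a central transition state.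

Only the height is left. I fix the terms once: energies are given in electronic energy at ωB97M-V/def2-TZVP//B3LYP-D3(BJ)/def2-SVP in the gas phase, unless something else is named, and a barrier is counted from the minimum at the reactant end of the path. The fragments cost energy, with a reaction energy of 31.6 kcal/mol in electronic energy between the minima at the two ends of the path at ωB97M-V/def2-TZVP//B3LYP-D3(BJ)/def2-SVP in the gas phase. How high is the climb to the saddle point? The geometry level alone yields a barrier of 94.2 kcal/mol in electronic energy above the minimum at the reactant end of the path at B3LYP-D3(BJ)/def2-SVP in the gas phase. A second functional on the same structures gives a barrier of 99.6 kcal/mol in electronic energy above the minimum at the reactant end of the path at M06-2X/def2-TZVP//B3LYP-D3(BJ)/def2-SVP in the gas phase. The value I commit to is a barrier of 99.0 kcal/mol in electronic energy above the minimum at the reactant end of the path at ωB97M-V/def2-TZVP//B3LYP-D3(BJ)/def2-SVP in the gas phase. Set against it, the blind forecast of 70.0 kcal/mol for the barrier in electronic energy above the minimum at the reactant end of the path at ωB97M-V/def2-TZVP//B3LYP-D3(BJ)/def2-SVP in the gas phase came out 29.0 kcal/mol too low.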